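A: Begin with what the forecaster could see: the two drawn structures, the list of bonds that change, and the method. It saw none of the energies and none of the geometries. The reactant is `[H]/N=[C:7](\[N:6]=[CH:3]\N)[C:5](C)(C)N` and the product is `C[C:5](C)(N)[C@@H:3](N)[N:6]=[C:7]=N`.

B: What do the drawings alone say?

A: C5 is a carbon with two methyl groups and an amino group. In the reactant it is bonded to C7. In the product it is bonded to C3. N6 links C7 and C3 on both sides of the arrow. C5-C7 breaks and C5-C3 forms, and the reacting atoms C5, C7, N6 and C3 make a ring of four atoms at the saddle point.

B: How did the forecaster get from there to a barrier?

A: The forecaster reasoned that C5 could carry a share of positive charge. It reasoned that the fragment left behind could carry negative charge for a while. That polar character should ease the shift, in the forecaster's view. The forecaster thought that charge separation without a medium would still be costly, and it thought that the small bridged ring would add to the cost.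

B: And the place of the saddle point on the path?

A: The forecaster argued that the lost bond and the new bond should be of like strength, so it expected a central transition state. C5 was expected to lie roughly as far from C7 as from C3, and the forecaster thought that the breaking contact would be the slightly shorter one.

B: Then to the geometry. How far is C5 from its new partner?

A: The optimised saddle point has a C5-C3 distance of 2.41 Å at the transition state. On this contact, the forecast of 2.20 Å for C5-C3 came out 0.21 Å too short.

B: And from the old partner?

A: Starting from a C5-C7 distance of 1.53 Å at the reactant end of the path, the bond is stretched to a C5-C7 distance of 2.40 Å at the transition state. The forecast of 2.15 Å for C5-C7 came out 0.25 Å too short.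

B: Lengths are one gauge. What of the bond orders?

A: A word on definitions: bond orders are Wiberg bond orders in the IAO basis and charges are IAO charges, at B3LYP-D3(BJ)/def2-SVP. By that gauge, C5-C7 stands at 69% of its change in bond order at the transition state, and C5-C3 stands at 25% of its change in bond order. The calculation adds that on average the two forming and breaking bonds stand at 47% of their change in bond order. As to where the saddle point lies, the blind forecast that the transition state would be central holds: the transition state is central.

B: Is the motion across the top really the hop of C5?

A: The saddle point has a single imaginary frequency of 589i cm-1. Within that mode, C5-C7 makes up 58% of the stretching of the two forming and breaking bonds in the imaginary mode.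

B: Now the energy. Under which convention?

A: For everything that comes next, the level is M06-2X/def2-TZVP//B3LYP-D3(BJ)/def2-SVP in the gas phase and the energies are given in electronic energy, unless something else is named; a barrier is counted from the minimum at the reactant end of the path. The ends of the path are separated by a 10.5 kcal/mol reaction energy in electronic energy between the minima at the two ends of the path at M06-2X/def2-TZVP//B3LYP-D3(BJ)/def2-SVP in the gas phase.

B: And the height of the climb?

A: The calculation finds a barrier in electronic energy above the minimum at the reactant end of the path at M06-2X/def2-TZVP//B3LYP-D3(BJ)/def2-SVP in the gas phase that comes to 87.8 kcal/mol. For this quantity, the blind forecast of 40.0 kcal/mol for the barrier in electronic energy above the minimum at the reactant end of the path at M06-2X/def2-TZVP//B3LYP-D3(BJ)/def2-SVP in the gas phase came out 47.8 kcal/mol too low.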